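Start with what the drawings show, and take nothing more for granted. The 3-methoxyphenyl member is `COc1cccc([C:9]2=[C:7](C)[CH2:1][O:4][C:8](=O)[CH2:2]2)c1` and the acetoxy member is `CC(=O)O[C:9]1=[C:7](C)[CH2:1][O:4][C:8](=O)[CH2:2]1`. Both carry the same six-membered ring, closed through C9, C7, C1, O4, C8 and C2. C7 bears a methyl group, C1 and C2 are methylene carbons, and C8 is the carbonyl carbon bound to O4. The one difference is the group on C9. In both members C2-C8 and C1-O4 break and carbon dioxide leaves. C2-C9, C7-C1 and C8-O4 each rise to a double bond, and C9-C7 drops to a single bond. The varied group sits on C9, which keeps all its neighbours. C9 is bonded directly to C2, one end of a breaking bond, and it reaches C1 through C7.

What should such a group do to the barrier? The forecaster pictured partial positive charge developing over C1, C7 and C9. It reasoned that a group on C9 able to push electron density into that charge should lower the barrier. The forecaster expected the acetoxy group to do this directly through its oxygen lone pair. It argued that the 3-methoxyphenyl group would donate only through the aryl ring, with the meta methoxy giving no extra push. The forecaster also assumed that the aryl ring would have less left to gain, since it would already be conjugated in the reactant. The forecaster concluded that the acetoxy member would have the lower barrier, and it guessed a figure for the gap between the two.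

Unless something else is named, an energy here is an electronic energy at ωB97M-V/def2-TZVP on geometries from B3LYP-D3(BJ)/def2-SVP in the gas phase, and a barrier is counted from the reactant at its lowest located minimum. The blind forecast that the acetoxy member would have the lower barrier does not hold: the barrier in electronic energy above the reactant at its lowest located minimum at ωB97M-V/def2-TZVP//B3LYP-D3(BJ)/def2-SVP in the gas phase for the acetoxy member, 44.5 kcal/mol, is higher than that for the 3-methoxyphenyl member, 42.7 kcal/mol. On the size of the separation, the blind forecast of 1.5 kcal/mol for the gap by which the acetoxy member would lie below the other, both barriers taken in electronic energy above the reactant at its lowest located minimum at ωB97M-V/def2-TZVP//B3LYP-D3(BJ)/def2-SVP in the gas phase, came out 3.3 kcal/mol too large. What separation does the calculation have? The barrier in electronic energy above the reactant at its lowest located minimum at ωB97M-V/def2-TZVP//B3LYP-D3(BJ)/def2-SVP in the gas phase of the 3-methoxyphenyl member lies 1.8 kcal/mol below that of the acetoxy member.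

What has to be known next is how each transition state is built, and two terms need defining for that: the bond orders are of Wiberg's kind, in the IAO basis and the charges are IAO charges, at B3LYP-D3(BJ)/def2-SVP. Where does each transition state stand on its path? The transition state is central in both members. Now take the two breaking bonds within each member. At the transition state of the acetoxy member, C1-O4 is further along than C2-C8, and C1-O4 is further along than C2-C8 at the transition state of the 3-methoxyphenyl member. Do the members part company anywhere at the reacting atoms? The two members are about the same in the share of its change in bond order that C2-C8 has made, the share of its change in bond order that C1-O4 has made, the charge on C1, the charge on O4 and the charge on C8, all at the transition state. One atom remains to be checked, C2, the neighbour of C9. The charge on C2 at the transition state of the 3-methoxyphenyl member, -0.31 e, is more positive than that at the transition state of the acetoxy member, -0.34 e.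

And where does the step end? The reaction energy in electronic energy between the separate, relaxed molecules of the two sides at ωB97M-V/def2-TZVP//B3LYP-D3(BJ)/def2-SVP in the gas phase for the acetoxy member, 2.9 kcal/mol, and that for the 3-methoxyphenyl member, 3.2 kcal/mol, are about the same. One last check: what do the two barriers come to at the level of the geometries? The barrier in electronic energy above the reactant at its lowest located minimum at B3LYP-D3(BJ)/def2-SVP in the gas phase for the acetoxy member, 39.4 kcal/mol, is higher than that for the 3-methoxyphenyl member, 36.4 kcal/mol.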